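`C[N-:5][N+:6]#[C:9]C(F)(F)F.CN(C)[C:8]#[N:3]`

The bonds to be made are C9-N3 and N5-C8, and the drawing marks none for breaking outright: `C[N-:5][N+:6]#[C:9]C(F)(F)F.CN(C)[C:8]#[N:3]>>CN(C)[c:8]1[n:5](C)[n:6][c:9](C(F)(F)F)[n:3]1`. The step drawn here, read from left to right, is a 1,3-dipolar cycloaddition of a nitrile imine to a nitrile. In the nitrile imine `C[N-:5][N+:6]#[C:9]C(F)(F)F`, the reacting chain runs from N5 through N6 to C9. N5 carries a methyl group and the formal negative charge, N6 carries the formal positive charge and a triple bond to C9, and C9 carries a trifluoromethyl group. The nitrile `CN(C)[C:8]#[N:3]` offers a triple bond between C8 and N3, with a dimethylamino group on C8 and no substituent on the terminal nitrogen N3. The drawing pairs the methyl-bearing N5 with C8, and C9 with N3. The new ring in `CN(C)[c:8]1[n:3][c:9](C(F)(F)F)[n:6][n:5]1C` is a neutral five-membered triazole, with N5 now bonded to N6, C8 and its methyl group, and N3 now bonded to both C8 and C9. Neither C9-N6 nor N3-C8 is a triple bond in this product: each is now a bond of the ring. On geometries from B3LYP-D3(BJ)/def2-SVP throughout: electronic energies in the gas phase, with barriers from the separated molecules. From M06-2X/def2-TZVP to ωB97M-V/def2-TZVP this step's barrier goes from 8.7 kcal/mol to 7.2 kcal/mol: by -1.5 kcal/mol. Of its class 39 steps are computed alike: for them that move has a median of -2.0 kcal/mol, and eight of ten lie between -2.3 kcal/mol and -1.3 kcal/mol: this step lies inside that span. For a next step of this class computed alike, add the class's median to its barrier at M06-2X/def2-TZVP and allow 0.7 kcal/mol either way for the barrier at ωB97M-V/def2-TZVP: in the class itself that held for eight of ten or more of the steps. If nothing is added, this step's barrier at M06-2X/def2-TZVP is 1.5 kcal/mol off the one at ωB97M-V/def2-TZVP; the class's median added gives a sum of 6.7 kcal/mol, 0.5 kcal/mol away: within the allowance. The 39 steps counted include this step.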